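Which bonds change in `COC(=O)[C:8]#[N+:4][N-:7]C.Br[C:6]#[CH:1]>>COC(=O)[c:8]1[n:4][n:7](C)[c:6](Br)[cH:1]1`, and what barrier does this step have?

Two bonds have to be made, C8-C1 and N7-C6, and three bonds go down in computed order, C8-N4, C1-C6 and N4-N7, though N4-N7 is single in both the drawn reactant and the product's Kekulé form; no bond breaks. As drawn, from left to right, this step is a 1,3-dipolar cycloaddition of a nitrile imine to an alkyne.

Start with the nitrile imine, `C[N-:7][N+:4]#[C:8]C(=O)OC`. Its reacting part is a chain of three atoms: C8, N4 and N7. C8 carries the ester group, attached through the carbonyl carbon, and is joined to N4 by a triple bond as drawn. N4 bears the formal positive charge and is joined to N7 by a single bond. N7 bears the formal negative charge and a methyl group. The two ends of the chain are therefore C8 and N7, and the middle atom, N4, takes on no new partner.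

Now the alkyne, `[CH:1]#[C:6]Br`. It has two carbons, C1 and C6, joined by a triple bond. C6 bears the bromine and C1 bears the hydrogen.

The pairing can be read from the labels. C8, the chain end with the ester group, bonds to C1, the alkyne carbon with the hydrogen. N7, the chain end with the methyl group, bonds to C6, the alkyne carbon with the bromine. At the saddle point the reacting atoms form a ring of five atoms.

The product, `COC(=O)[c:8]1[cH:1][c:6](Br)[n:7](C)[n:4]1`, is neutral as drawn and has a new five-membered ring, closed by C8-C1 and N7-C6. On this ring, C8 bears the ester group, N7 the methyl group, C6 the bromine and C1 the hydrogen, while N4 bears no substituent.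

Geometries from B3LYP-D3(BJ)/def2-SVP; on them electronic energies in the gas phase, barriers from the separated molecules. Between B3LYP/def2-SVP and B3LYP-D3(BJ)/def2-SVP this step's barrier moves by -6.0 kcal/mol: from 9.7 kcal/mol to 3.7 kcal/mol. Over 103 steps of the class, computed alike, that change has a median of -5.8 kcal/mol; its middle eight tenths run from -7.5 kcal/mol to -4.8 kcal/mol: this step lies inside that span. A next step of this class computed alike: its barrier at B3LYP/def2-SVP plus the class's median, give or take 1.7 kcal/mol, is what to expect at B3LYP-D3(BJ)/def2-SVP: it held in eight of ten or more of these steps. Tried on this step: 3.9 kcal/mol expected, 3.7 kcal/mol found at B3LYP-D3(BJ)/def2-SVP: off by 0.2 kcal/mol, inside the allowance.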